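I start with what the forecaster could see: the structures, the bonds that change, the level, the medium and the question asked. It could see no number of the calculation. I take the same view and read the drawing.

The reaction as drawn is `COc1ccccc1[C:7]1=[C:4](C)[CH2:9]C[CH2:8]1>>COc1ccccc1[C:7]1=[CH:8]C[CH:9]=[C:4]1C.[H][H]`.

The step drawn here, read from left to right, is a loss of dihydrogen from a five-membered ring (a 1,4-elimination across the ring).

I go through the reactant atom by atom. It has a five-membered ring of carbons. C7 carries the methoxyphenyl group. C4 carries the methyl group. C7 and C4 share the ring's double bond. C9 is bonded to C4, and C8 is bonded to C7. A methylene carbon links C9 and C8. H9 sits on C9 and H8 sits on C8.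

Now the product side. H9-C9 and C8-H8 break, and H9-H8 forms. C7-C8 rises to a double bond. C9-C4 rises to a double bond. C4-C7 drops to a single bond. The ring stays whole, and the methylene carbon stays a methylene carbon. That is all the drawing tells me.

Next comes the forecaster's reasoning, told as reasoning. The forecaster reasoned that both hydrogens would depart in one cyclic transition state. The forecaster thought that the ring would hold the two hydrogens close to each other. The forecaster assumed that the methoxyphenyl and methyl groups would take no direct part in the bond changes. The forecaster expected an uphill step, since carbon-hydrogen bonds would be given up for H9-H8 and a conjugated diene. The forecaster concluded from this with one figure for the barrier. For the geometry, it expected H9-C9 to be clearly stretched at the transition state. It expected H9-H8 to sit near its length in free dihydrogen. The forecaster argued that the uphill energy balance would leave the bond orders near the middle, and it expected a central transition state.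

Now I turn to the calculation, and I take the lengths one bond at a time. The two bonds to hydrogen begin as the reactant has them, with H9-C9 at 1.11 Å at the reactant end of the path and C8-H8 at 1.10 Å. The new bond has its end point in the free molecule, with H9-H8 at 0.76 Å at the product end of the path. The saddle point has H9-H8 at 0.99 Å at the transition state. The forecast of 0.98 Å for H9-H8 came out 0.01 Å too short, which counts as a hit.

I move to the bond on C9. The same structure has H9-C9 at 1.59 Å. The forecast of 1.45 Å for H9-C9 came out 0.14 Å too short. The partner on the other ring carbon comes next, with C8-H8 at 1.56 Å.

How far have the bonds come? Charges are IAO charges and bond orders are Wiberg bond orders in the IAO basis, at B3LYP-D3(BJ)/def2-SVP. I take the two bonds that break. The bond order of H9-C9 at the transition state, 0.38, and that of C8-H8, 0.40, are about the same. H9-C9 and C8-H8 are about equally far along at the transition state, and along the path H9-C9 and C8-H8 change together. The new bond stands at an H9-H8 bond order of 0.49 at the transition state. The ring carbons carry the rest of the change, with a C9-C4 bond order of 1.38, a C7-C8 bond order of 1.34 and a C4-C7 bond order of 1.40.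

I check the charges on the departing atoms, each beside its own starting value. The path starts with H9 with a charge of 0.12 e at the reactant end of the path, and the saddle point has H9 with a charge of 0.00 e at the transition state. The other hydrogen goes from H8 with a charge of 0.13 e at the reactant end of the path to H8 with a charge of 0.01 e at the transition state. On the ring, the path starts with C9 with a charge of -0.24 e at the reactant end of the path, and the saddle point has C9 with a charge of -0.17 e at the transition state. Its partner goes from C8 with a charge of -0.24 e at the reactant end of the path to C8 with a charge of -0.15 e at the transition state.

Now I put the progress into percentages. H9-H8 has covered 50% of the way to its product bond order. H9-C9 has covered 59% of the way to its product bond order, and C8-H8 has covered 57% of the way to its product bond order. The three forming and breaking bonds have made 55% of their change in bond order on average. I also note a synchronicity of 0.95 at the transition state. The path has a single stage. The blind forecast that the transition state would be central holds: the transition state is central.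

Energy remains. Here the level is ωB97M-V/def2-TZVP//B3LYP-D3(BJ)/def2-SVP in the gas phase, energies are told in electronic energy and a barrier is measured from the reactant at its lowest located minimum, save where something else is named. I settle the balance of the step with a 32.7 kcal/mol reaction energy in electronic energy between the separate, relaxed molecules of the two sides at ωB97M-V/def2-TZVP//B3LYP-D3(BJ)/def2-SVP in the gas phase. Then comes the climb to the saddle point. Keeping the structures of the saddle point and of the minima on both sides as B3LYP-D3(BJ)/def2-SVP gave them, the barrier in electronic energy above the reactant at its lowest located minimum in the gas phase is 61.4 kcal/mol at B3LYP-D3(BJ)/def2-SVP, 61.8 kcal/mol at B3LYP-D3(BJ)/def2-TZVP, 67.6 kcal/mol at ωB97X-D/6-311+G(d,p), 67.2 kcal/mol at ωB97X-D/def2-TZVP and 65.5 kcal/mol at ωB97M-V/def2-TZVP. The blind forecast of 57.0 kcal/mol for the barrier in electronic energy above the reactant at its lowest located minimum at ωB97M-V/def2-TZVP//B3LYP-D3(BJ)/def2-SVP in the gas phase came out 8.5 kcal/mol too low.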